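In `C[C:6]([C+](C(F)(F)F)[CH:3]=[CH2:1])=[CH2:2]>>C[C:6]1=C(C(F)(F)F)[CH+:3][CH2:1][CH2:2]1`, the carbon with the formal positive charge carries a trifluoromethyl group and stands between two arms. One arm is a vinyl unit, with C3 double-bonded to the methylene end C1. The other arm is C6, which bears a methyl group and is double-bonded to the methylene end C2. The two methylene ends carry only hydrogens, the methyl group stands next to C2, and the trifluoromethyl group stands on the central carbon, which is joined to both C3 and C6.

The step drawn here, read from left to right, is a 4 pi electrocyclic ring closure of a pentadienyl cation.

Which bonds have to change? C1-C2 forms, and no bond breaks. C1-C3 drops to a single bond, and C6-C2 drops to a single bond. The product holds a ring of five carbons. In that ring the double bond joins C6 to the carbon with the trifluoromethyl group, and the formal positive charge stands on C3.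

How close are the two methylene ends at the transition state? The optimised structure has C1-C2 at 2.47 Å at the transition state, and the closed ring has C1-C2 at 1.53 Å at the product end of the path.

How much of the new bond exists at that point? Bond orders are Wiberg bond orders in the IAO basis and charges are IAO charges, at B3LYP-D3(BJ)/def2-SVP. C1-C2 has covered 17% of the way to its product bond order at the transition state, with a C1-C2 bond order of 0.28.

And the two drawn double bonds at the reacting ends? The same structure has a C1-C3 bond order of 1.51 and a C6-C2 bond order of 1.48.

Does either methylene end take on or give up charge as the two carbons meet? The calculation sets a charge of -0.10 e on C1 at the reactant end of the path beside a charge of -0.12 e on C1 at the transition state. At the other end, the comparison is a charge of -0.13 e on C2 at the reactant end of the path and a charge of -0.15 e on C2 at the transition state.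

Where between reactant and product does this structure lie? The transition state is early, and the path runs in one stage.

How high is the climb to it? Barriers are counted from the minimum at the reactant end of the path; unless something else is named they are given in electronic energy, in the gas phase, at B3LYP-D3(BJ)/def2-TZVP//B3LYP-D3(BJ)/def2-SVP. For this cation the calculation yields a barrier in electronic energy above the minimum at the reactant end of the path at B3LYP-D3(BJ)/def2-TZVP//B3LYP-D3(BJ)/def2-SVP in the gas phase that comes to 0.9 kcal/mol.

Where does the step end? It closes with a reaction energy of -33.7 kcal/mol in electronic energy between the minima at the two ends of the path at B3LYP-D3(BJ)/def2-TZVP//B3LYP-D3(BJ)/def2-SVP in the gas phase.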